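`Oc1ccc([C:7]([CH2:8][CH2:1][CH:9]=[CH2:5])=[CH2:2])cc1`

Six atoms, C2, C7, C8, C1, C9 and C5, make up the ring in which the bonds change at the transition state of the reaction `Oc1ccc([C:7]([CH2:8][CH2:1][CH:9]=[CH2:5])=[CH2:2])cc1>>Oc1ccc([C:7](=[CH2:8])[CH2:2][CH2:5][CH:9]=[CH2:1])cc1`, and that ring has the shape of a boat. In the reactant these atoms form an open six-carbon chain, read in the order C2, C7, C8, C1, C9, C5. C7 carries the hydroxyphenyl group, a benzene ring with its hydroxy group opposite the point of attachment, and it is joined to the terminal methylene C2 by a double bond. C8 and C1 are the two methylene carbons that link the alkene units. C9 is the methine carbon of the vinyl end, and C5 is its terminal methylene. The reactant is therefore a diene with C7-C2 and C5-C9 as its double bonds, and C1-C8 is the single bond midway along the chain. This is a Cope rearrangement. C5-C2 forms as the new bond, joining the two ends of the chain, and C1-C8 breaks in the same step. C9-C1 rises to a double bond, and so does C8-C7. C5-C9 drops to a single bond, and so does C7-C2. In the product, C7 still carries the hydroxyphenyl group, but its terminal methylene is now C8. C2 and C5 are the two linking methylene carbons, C9 is the methine carbon, and C1 is the new terminal methylene. Without labels, both sides are the same molecule, `C=CCCC(=C)c1ccc(O)cc1`, so the step only exchanges the places of the labelled carbons. The hydroxyphenyl group stays on C7, and none of its own bonds stands among those that change. How high is the barrier to this exchange?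

Energies are electronic, at B3LYP-D3(BJ)/def2-SVP; the barrier is counted from the minimum at the reactant end of the path; each number in a solvent rests on single points at the gas-phase geometries and is set against the gas phase; 0.5 kcal/mol or less counts as about the same. For the boat saddle point the calculation gives a barrier of 37.9 kcal/mol in the gas phase. With the conductor-like model, acetonitrile lowers the barrier by 0.2 kcal/mol; toluene lowers it by 0.1 kcal/mol: both count as about the same as in the gas phase. With SMD, acetonitrile lowers the barrier by 0.4 kcal/mol; toluene lowers it by 0.1 kcal/mol: both count as about the same as in the gas phase. Which of the two continuum models is used, the conductor-like one or SMD, moves the barrier by no more than 0.5 kcal/mol for either solvent. The charges are IAO charges. The labelled atoms are the six chain carbons C2, C7, C8, C1, C9 and C5 as drawn, where C5-C2 forms, C1-C8 breaks, C9-C1 and C8-C7 rise to double bonds, and C5-C9 and C7-C2 drop to single bonds. The labelled atoms bear about as much charge, whatever its sign, at the transition state as at the reactant end of the path. Take 100 steps computed alike whose labelled atoms bear about as much charge, signs aside, at the transition state: acetonitrile in the conductor-like model lowers the barrier in 51 of them, leaves it about the same in 33 and raises it in 16; this step is among the 33 with about the same barrier; in SMD acetonitrile leaves this step's barrier about the same.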